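The bonds to be made and broken stand in the labels of `N#Cc1cccc([C@@H:8]([CH3:2])[O:1][CH:9]=[O:6])c1>>N#Cc1cccc([CH:8]=[CH2:2])c1.[O:1]=[CH:9][OH:6]`: H2-O6 is made, while H2-C2 and C8-O1 are broken. The step drawn here, read from left to right, is an ester pyrolysis (syn elimination of an acid from a carboxylic or carbonic ester).

The reactant `[CH3:2][C@@H:8]([O:1][CH:9]=[O:6])c1cccc(C#N)c1` is the formate ester of a secondary benzylic alcohol. Its carbon C8 is a stereocentre and carries four different groups: one hydrogen, the methyl carbon C2, the ester oxygen O1 and a benzene ring. That ring bears a cyano group meta to C8, and none of its bonds stands among those that change as drawn. C2 has three hydrogens, and H2 is one of them. On the ester side, O1 is bonded to the formyl carbon C9, which carries one hydrogen and the carbonyl oxygen O6. The chain from C2 through C8, O1 and C9 thus ends at O6, the atom that receives H2.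

In the step, H2 passes from C2 to O6 and O1 parts from C8. C2-C8 rises to a double bond, O1-C9 rises to a double bond, and C9-O6 drops to a single bond. At the saddle point the reacting atoms C2, C8, O1, C9, O6 and H2 form a ring of six atoms. Two molecules result. The styrene `[CH2:2]=[CH:8]c1cccc(C#N)c1` has a new double bond between C8 and C2, and its C8 is no longer a stereocentre. Formic acid `[O:1]=[CH:9][OH:6]` has O1 as its carbonyl oxygen and the former H2 on its hydroxyl oxygen O6.

Electronic energies in the gas phase, barriers from the reactant at its lowest located minimum; both levels on geometries from B3LYP-D3(BJ)/def2-SVP. This step's barrier reads 53.3 kcal/mol at M06-2X/def2-TZVP and 50.6 kcal/mol at ωB97M-V/def2-TZVP, a move by -2.7 kcal/mol. In its class, 95 steps computed alike, the same change comes to -2.4 kcal/mol in the median and to between -2.8 kcal/mol and -1.7 kcal/mol in eight of ten: this step lies inside that span. For a next step of this class computed alike: add the class's median to the barrier at M06-2X/def2-TZVP and allow for 0.7 kcal/mol: in eight of ten or more of these steps the sum lay that near the barrier at ωB97M-V/def2-TZVP. For this step the sum is 50.9 kcal/mol and the barrier at ωB97M-V/def2-TZVP 50.6 kcal/mol: 0.3 kcal/mol apart, within the allowance; without the median added the miss is 2.7 kcal/mol; this step is one of the 95 steps counted.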